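Two bonds have to be made in this step, and the reaction as drawn shows where: `[N-:4]=[N+:9]=[O:7].C[C:5](C1CCC1)=[CH2:6]>>C[C@:5]1(C2CCC2)[N:4]=[N:9][O:7][CH2:6]1`. O7-C6 forms between the oxygen end of the three-atom molecule and the methylene end of the alkene. N4-C5 forms between the nitrogen end and the alkene carbon that bears the methyl and the cyclobutyl group. No drawn link between two atoms vanishes outright. O7-N9 drops to a single bond, and C6-C5 drops to a single bond.

The step drawn here, read from left to right, is a 1,3-dipolar cycloaddition of nitrous oxide to an alkene.

What do the structures say about the atoms involved? In the three-atom molecule, N9 stands in the middle with the formal positive charge, N4 carries the formal negative charge, and O7 is the other end. In the product, C5, N4, N9, O7 and C6 close a ring of five atoms. The methyl and the cyclobutyl group stay on C5.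

Where does the geometry come from? The saddle point and the minima on both sides were optimised at B3LYP-D3(BJ)/def2-SVP, and at the saddle point the reacting atoms form a ring of five atoms. Every other level here is a single point on those geometries.

How high is the barrier at the geometry's own level, and what reaction energy belongs to the step? The setting, unless another is named: electronic energy, B3LYP-D3(BJ)/def2-SVP, the gas phase, with a barrier measured from the separated molecules. The calculation finds a barrier that comes to 24.3 kcal/mol in electronic energy above the separated molecules at B3LYP-D3(BJ)/def2-SVP in the gas phase. The step as a whole comes with a -9.0 kcal/mol reaction energy in electronic energy between the separate, relaxed molecules of the two sides at B3LYP-D3(BJ)/def2-SVP in the gas phase.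

How far do these numbers differ from level to level? M06-2X/6-311+G(d,p) and ωB97X-D/6-311+G(d,p) share one basis set, and ωB97M-V/def2-TZVP has another. The pair comes next, and the third level closes the round.

What do single points with the first of the pair give? For the saddle point they yield a barrier that comes to 28.9 kcal/mol in electronic energy above the separated molecules at M06-2X/6-311+G(d,p)//B3LYP-D3(BJ)/def2-SVP in the gas phase. For the two sides of the step there is a -15.1 kcal/mol reaction energy in electronic energy between the separate, relaxed molecules of the two sides at M06-2X/6-311+G(d,p)//B3LYP-D3(BJ)/def2-SVP in the gas phase. Going from B3LYP-D3(BJ)/def2-SVP to M06-2X/6-311+G(d,p)//B3LYP-D3(BJ)/def2-SVP, in electronic energy in the gas phase, raises the barrier, counted from the separated molecules, by 4.6 kcal/mol.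

The same question goes to the second of the pair. Its single points come to a barrier that comes to 29.2 kcal/mol in electronic energy above the separated molecules at ωB97X-D/6-311+G(d,p)//B3LYP-D3(BJ)/def2-SVP in the gas phase. The two sides of the step stand at a -12.2 kcal/mol reaction energy in electronic energy between the separate, relaxed molecules of the two sides at ωB97X-D/6-311+G(d,p)//B3LYP-D3(BJ)/def2-SVP in the gas phase. Going from B3LYP-D3(BJ)/def2-SVP to ωB97X-D/6-311+G(d,p)//B3LYP-D3(BJ)/def2-SVP, in electronic energy in the gas phase, raises the barrier, counted from the separated molecules, by 4.9 kcal/mol.

What remains is the level with the other basis set. On the same structures the saddle point lies at a barrier that comes to 29.8 kcal/mol in electronic energy above the separated molecules at ωB97M-V/def2-TZVP//B3LYP-D3(BJ)/def2-SVP in the gas phase. For the two sides of the step the calculation has a -13.2 kcal/mol reaction energy in electronic energy between the separate, relaxed molecules of the two sides at ωB97M-V/def2-TZVP//B3LYP-D3(BJ)/def2-SVP in the gas phase. Going from B3LYP-D3(BJ)/def2-SVP to ωB97M-V/def2-TZVP//B3LYP-D3(BJ)/def2-SVP, in electronic energy in the gas phase, raises the barrier, counted from the separated molecules, by 5.5 kcal/mol.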